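In `C[C:7]1=[N+:1]([O-:8])CCC1`, C7 carries a methyl group and stands in a double bond to N1, and N1 bears O8; the drawing gives N1 a formal positive charge and O8 a formal negative one. The ring of this molecule is five-membered, closed by three methylene groups. In `C[C:2]([N+](=O)[O-])=[CH2:9]`, C2 carries a methyl group and a nitro group, and a double bond links it to the methylene end C9. The product as drawn is `C[C@@:7]12CCC[N:1]1[O:8][CH2:9][C@:2]2(C)[N+](=O)[O-]`.

As drawn, from left to right, this step is a 1,3-dipolar cycloaddition of a nitrone to an alkene.

Reading the two sides against each other, C7-C2 forms between the two carbons that carry methyl groups, and O8-C9 forms between the oxygen and the methylene end. C7-N1 drops to a single bond, and C2-C9 drops to a single bond. C7, N1, O8, C9 and C2 make up the new ring, so C7 and N1 are shared with the old one. In the product, C7 and C2 are each bonded to four atoms other than hydrogen, and the nitro group stays on C2. The drawing shows where the two bonds go; the path has to say when they form and at what cost.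

For the energies and bond orders that this takes, two conventions apply. Unless the sentence names something else, read every energy as electronic energy at B3LYP-D3(BJ)/def2-SVP in the gas phase and every barrier as measured from the complex of the two partners. Bond orders are Wiberg bond orders in the IAO basis.

Along the path, the pairs to look at are C7 with C2 and O8 with C9. 3% of the way along the stretch of the path in which the bonds change, the electronic energy at B3LYP-D3(BJ)/def2-SVP in the gas phase lies 2.9 kcal/mol above the complex of the two partners; C7-C2 measures 2.98 Å (bond order 0.03), O8-C9 measures 2.35 Å (0.13).

Where does the transition state lie? 50% of the stretch of the path in which the bonds change lies before the transition state. How high does it stand? The calculation places it at a barrier of 12.7 kcal/mol at B3LYP-D3(BJ)/def2-SVP in the gas phase, in electronic energy, above the complex of the two partners. Beside that stands a barrier of 12.9 kcal/mol at ωB97M-V/def2-TZVP//B3LYP-D3(BJ)/def2-SVP in the gas phase, in electronic energy, above the complex of the two partners.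

How far have the two forming bonds come at that saddle point? Early or late is judged here by the bond orders: on average the two forming bonds have come 46% of their way at the transition state (early under 40%, late over 60%), which makes it central; the place on the way, in per cent of the stretch, is a second measure.

Do C7-C2 and O8-C9 change together or one after the other? Along the path O8-C9 changes before C7-C2. Bond by bond, O8-C9 has made half of its change by 39% of the stretch of the path in which the bonds change, and C7-C2 has made half of its change by 71% of that stretch. Along the path the bonds change in one stage.

The same pairs, C7 with C2 and O8 with C9, are the ones to read again beyond the saddle point. 75% of the way along the stretch of the path in which the bonds change, the electronic energy at B3LYP-D3(BJ)/def2-SVP in the gas phase lies 9.0 kcal/mol above the complex of the two partners; C7-C2 measures 2.13 Å (bond order 0.51), O8-C9 measures 1.50 Å (0.86).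

From the point at 75% of that stretch the energy has 15.6 kcal/mol yet to fall to the minimum at the product end of the path. The step carries a reaction energy of -6.6 kcal/mol at B3LYP-D3(BJ)/def2-SVP in the gas phase, in electronic energy, between the minima at the two ends of the path. For steps of this kind the more reliable ωB97M-V/def2-TZVP puts the reaction energy about 7 kcal/mol lower than B3LYP-D3(BJ)/def2-SVP does, which would make it about -14 kcal/mol for this step.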